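Bonds to make and break in `[CH3:4][OH:7].C/[CH:1]=[N:2]/C>>[CH2:4]=[O:7].C[CH2:1][NH:2]C`: H4-C1 and H7-N2 form, H4-C4 and O7-H7 break. As drawn, from left to right, this step is an uncatalysed transfer of two hydrogens from an alcohol to an imine.

The alcohol is methanol, `[CH3:4][OH:7]`, with one carbon and one oxygen. C4 carries O7 and three hydrogens. H4 is one of those three, and the other two stay on C4 throughout. O7 carries C4 and H7, and nothing else. The imine `C/[CH:1]=[N:2]/C` has its double bond between C1 and N2. C1 carries a methyl group and one hydrogen. N2 carries a methyl group and has no hydrogen on it. Both methyl groups stay as they are, and every species in the step is neutral as drawn, with no formal charge on any atom.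

Now the two hydrogens. H4 goes from carbon to carbon, from C4 to C1. H7 goes from oxygen to nitrogen, from O7 to N2. C4 and O7 are neighbours in methanol, and C1 and N2 are neighbours in the imine. Each molecule therefore gives up or takes on its pair of hydrogens across a single bond, one hydrogen at each end of it. C4-O7 rises to a double bond, and C1-N2 drops to a single bond.

Out come formaldehyde, `[CH2:4]=[O:7]`, with C4 bearing two hydrogens and O7 bearing none, and the amine `C[CH2:1][NH:2]C`, ethylmethylamine, where H4 is new on C1 and H7 is new on N2.

Both barriers are electronic energies in the gas phase, counted from the separated molecules, on geometries from B3LYP-D3(BJ)/def2-SVP. 19.9 kcal/mol at B3LYP-D3(BJ)/def2-SVP, 30.3 kcal/mol at ωB97M-V/def2-TZVP: this step's barrier moves by +10.4 kcal/mol between the two. The class's own record, 50 steps computed alike: a median move of +10.6 kcal/mol, eight of ten from +10.3 kcal/mol to +12.3 kcal/mol: this step lies inside that span. Add the class's median to a barrier at B3LYP-D3(BJ)/def2-SVP: in eight of ten or more of these steps the sum lay within 1.7 kcal/mol of the barrier at ωB97M-V/def2-TZVP; on a next step of the class allow for as much. On this step itself 19.9 kcal/mol with the median added gives 30.5 kcal/mol, 0.2 kcal/mol from the 30.3 kcal/mol at ωB97M-V/def2-TZVP: within that allowance; with nothing added the two barriers lie 10.4 kcal/mol apart; this step is one of the 50 steps counted.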